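Question: which bonds change in the step `O=C1CC[N+:9](=[CH2:3])[N-:5]1.C/[CH:4]=[CH:6]/[N+](=O)[O-]>>C[C@H:4]1[CH2:3][N:9]2CCC(=O)[N:5]2[C@@H:6]1[N+](=O)[O-]`, and how high is its barrier?

In `[CH2:3]=[N+:9]1CCC(=O)[N-:5]1`, the methylene end C3 is doubly bonded to N9, which carries the positive formal charge. N9 is bonded to N5, and both stand in a five-membered ring completed by two methylene groups and a carbonyl carbon. N5 carries the negative formal charge and is bonded to that carbonyl carbon. In the alkene `C/[CH:4]=[CH:6]/[N+](=O)[O-]`, C4 bears a methyl group and C6 bears a nitro group.

As drawn, from left to right, this step is a 1,3-dipolar cycloaddition of an azomethine imine to an alkene.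

Two bonds form: C3-C4 joins the methylene end to the methyl-bearing alkene carbon, and N5-C6 joins N5 to the nitro-bearing carbon. C3-N9 drops to a single bond, and C4-C6 drops to a single bond. The product is `C[C@H:4]1[CH2:3][N:9]2CCC(=O)[N:5]2[C@@H:6]1[N+](=O)[O-]`, which has lost the formal charges on N9 and N5. In it, a new five-membered ring of C3, C4, C6, N5 and N9 shares both nitrogens with the old ring. C4 now bears the methyl group and one hydrogen, C6 the nitro group and one hydrogen, and both are stereocentres as drawn.

Both barriers start from the separated molecules; B3LYP-D3(BJ)/def2-SVP, gas phase, is the level of geometries, harmonic frequencies and energies alike; in this class two molecules meet at the saddle point. The path computed for this step runs through the exo saddle point, though the endo one is lower in energy. To the electronic barrier is added the change in zero-point energy, the energy that a molecule's vibrations keep even at absolute zero. The electronic barrier of this step, 3.4 kcal/mol, becomes 5.1 kcal/mol with zero-point energy: the correction amounts to +1.7 kcal/mol. 339 steps of the class are counted: their median correction is +1.6 kcal/mol, and four of five run from +1.2 kcal/mol to +1.8 kcal/mol; this step's correction lies inside that range. Once 1.6 kcal/mol was added, the electronic barrier came within the margin, 0.4 kcal/mol, of the barrier with zero-point energy in at least four of five counted steps; estimate a further step likewise. Here: 5.0 kcal/mol by the sum, 5.1 kcal/mol by the calculation: 0.1 kcal/mol apart, inside the margin.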